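On seeing `CC(=O)NOC=O` and `CC1(OC=O)NO1`, the forecaster thought of a formyl group passing from one oxygen to another while a small ring closes. What can be read off the drawings alone? In the labelled reactant `C[C:3](N[O:7][CH:1]=O)=[O:6]` the formyl carbon C1 hangs on O7, which is bonded to nitrogen. The nitrogen in turn is bonded to the acetyl carbon C3, and C3 carries O6 as its carbonyl oxygen. In the product `C[C:3]1([O:6][CH:1]=O)N[O:7]1` the formyl carbon is attached to O6. C3, nitrogen and O7 make up a three-membered ring there.

How was the climb sized from this alone? The forecaster reasoned that the carbonyl oxygen should be a weak nucleophile toward an ordinary ester carbon, so that the contact between them would cost distortion. It reasoned that C3 would have to give up its amide-like conjugation and become a saturated ring carbon. The forecaster judged that the nitrogen lone pair could ease the addition at C3, yet it expected a costly passage through a four-centre transfer joined to the ring closure. Where would the saddle point lie? The forecaster argued that the product should sit above the reactant in energy, so that the transition state should look like the product. The ring-closing bond was expected to be close to a normal single bond there, and the breaking bond was expected to be stretched yet still in contact.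

What has to be known first is the geometry at the saddle point, where the reacting atoms C1, O7, C3 and O6 make a ring of four atoms. The ring-closing contact comes out as C3-O7 at 1.71 Å at the transition state, against C3-O7 at 1.37 Å at the product end of the path. The blind forecast of 1.80 Å for C3-O7 at the transition state is 0.09 Å longer than the calculated value and counts as a hit. The calculated contact is nonetheless longer than the near-normal single bond that the forecaster had described in words. The next question is how long the old bond of the formyl carbon has become. It starts as C1-O7 at 1.35 Å at the reactant end of the path, and the optimised saddle point has C1-O7 at 1.79 Å at the transition state. On this stretch, the forecast of 2.05 Å for C1-O7 is 0.26 Å longer than the calculated value. The new link of the formyl carbon is still to be placed beside it: C1-O6 at the transition state, 1.78 Å, and C1-O7, 1.79 Å, are about the same.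

Lengths alone do not tell how far each bond has come, and that calls for a bonding measure; the bond orders are of Wiberg's kind, in the IAO basis and the charges are IAO charges, at B3LYP-D3(BJ)/def2-SVP. By that count, C3-O7 stands at 48% of its change in bond order at the transition state, and C1-O6 stands at 41% of its change in bond order. For the breaking bond, C1-O7 stands at 57% of its change in bond order. The carbonyl bond is found as C3-O6 with a bond order of 1.33. Over the whole set, on average the three forming and breaking bonds stand at 49% of their change in bond order, and the calculation attaches a synchronicity of 0.91 at the transition state. Do the events fall apart into separate phases? In the computed profile the path runs in one stage. As to the place of the saddle point along the way, the blind forecast that the transition state would be late does not hold: the saddle point is central.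

Does charge pile up on the oxygen that changes partners? O7 carries -0.24 e on O7 at the reactant end of the path and -0.33 e on O7 at the transition state. Its new partner has 0.44 e on C3 at the reactant end of the path and 0.51 e on C3 at the transition state.

Only the energies remain, and they need a convention: unless something else is named, an energy here is an electronic energy at ωB97M-V/def2-TZVP on geometries from B3LYP-D3(BJ)/def2-SVP in the gas phase, and a barrier is counted from the minimum at the reactant end of the path. How do the two ends compare? The calculation gives a reaction energy of 23.6 kcal/mol in electronic energy between the minima at the two ends of the path at ωB97M-V/def2-TZVP//B3LYP-D3(BJ)/def2-SVP in the gas phase. How high is the pass between them? The saddle point stands as a 61.1 kcal/mol barrier in electronic energy above the minimum at the reactant end of the path at ωB97M-V/def2-TZVP//B3LYP-D3(BJ)/def2-SVP in the gas phase. The blind forecast of 52.0 kcal/mol for the barrier in electronic energy above the minimum at the reactant end of the path at ωB97M-V/def2-TZVP//B3LYP-D3(BJ)/def2-SVP in the gas phase lies 9.1 kcal/mol under the calculated value.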